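On the left of `COC(OC)[C:3]#[N+:6][S-:8].C[C:2]#[C:5]C(F)(F)F>>COC(OC)[c:3]1[n:6][s:8][c:2](C)[c:5]1C(F)(F)F`, C3 carries a dimethoxymethyl group and is joined to N6, which in turn bears S8, while the alkyne carbons C2 and C5 carry a methyl group and a trifluoromethyl group. Two bonds form, C3-C5 and S8-C2. The drawn product `COC(OC)c1nsc(C)c1C(F)(F)F` has a five-membered ring with one nitrogen and one sulfur atom.

The step drawn here, read from left to right, is a 1,3-dipolar cycloaddition of a nitrile sulfide to an alkyne.

From the structures one would expect a reactive dipole, ready to add even to an unactivated alkyne. The forecaster reasoned that the trifluoromethyl group on C5 would draw electron density from the alkyne. The forecaster judged that C3 bonding to C5 would be the less natural polarity match, but was probably mistaken, since this orientation pairs the nucleophilic sulfur with C2, which should be the more electrophilic alkyne carbon. It expected some added cost from the trifluoromethyl group beside the forming C3-C5 bond. The forecaster concluded that the barrier would lie somewhat above that of a terminal alkyne. The forecaster reasoned that two new sigma bonds and an aromatic ring would outweigh the two pi bonds consumed. It thought that the instability of the nitrile sulfide would push the step further downhill.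

The height of the climb now needs a convention. Energies are given in electronic energy at ωB97M-V/def2-TZVP//B3LYP-D3(BJ)/def2-SVP in the gas phase, unless something else is named, and a barrier is counted from the separated molecules. The calculation finds a barrier of 7.7 kcal/mol in electronic energy above the separated molecules at ωB97M-V/def2-TZVP//B3LYP-D3(BJ)/def2-SVP in the gas phase. The blind forecast of 15.0 kcal/mol for the barrier in electronic energy above the separated molecules at ωB97M-V/def2-TZVP//B3LYP-D3(BJ)/def2-SVP in the gas phase was 7.3 kcal/mol too high.

Side by side, with the saddle point and the minima on both sides kept as optimised at B3LYP-D3(BJ)/def2-SVP, the barrier in electronic energy above the separated molecules in the gas phase comes to 2.3 kcal/mol at B3LYP-D3(BJ)/def2-SVP, 9.4 kcal/mol at M06-2X/def2-TZVP, 2.7 kcal/mol at PBE0-D3(BJ)/def2-SVP, 9.3 kcal/mol at ωB97X-D/6-311+G(d,p) and 7.7 kcal/mol at ωB97M-V/def2-TZVP. Each of these figures can also be read as a shift. Set against B3LYP-D3(BJ)/def2-SVP, M06-2X/def2-TZVP//B3LYP-D3(BJ)/def2-SVP raises the barrier, counted from the separated molecules, by 7.1 kcal/mol, both in electronic energy in the gas phase. Next, set against B3LYP-D3(BJ)/def2-SVP, ωB97X-D/6-311+G(d,p)//B3LYP-D3(BJ)/def2-SVP raises the barrier, counted from the separated molecules, by 7.0 kcal/mol, both in electronic energy in the gas phase. The third comparison runs the same way: set against B3LYP-D3(BJ)/def2-SVP, PBE0-D3(BJ)/def2-SVP//B3LYP-D3(BJ)/def2-SVP moves the barrier, counted from the separated molecules, by 0.4 kcal/mol, which counts as about the same, both in electronic energy in the gas phase.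

Beyond the saddle point the path leads down to the ring. The step has a -75.2 kcal/mol reaction energy in electronic energy between the minima at the two ends of the path at B3LYP-D3(BJ)/def2-SVP in the gas phase. It also has a -83.3 kcal/mol reaction energy in electronic energy between the minima at the two ends of the path at ωB97M-V/def2-TZVP//B3LYP-D3(BJ)/def2-SVP in the gas phase. The calculation adds a -90.9 kcal/mol reaction energy in electronic energy between the separate, relaxed molecules of the two sides at ωB97M-V/def2-TZVP//B3LYP-D3(BJ)/def2-SVP in the gas phase. The blind forecast of -72.0 kcal/mol for the reaction energy in electronic energy between the separate, relaxed molecules of the two sides at ωB97M-V/def2-TZVP//B3LYP-D3(BJ)/def2-SVP in the gas phase was 18.9 kcal/mol too high.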